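As drawn in `CC[C:8](=[CH2:1])[CH:2]=[O:3].C1[CH:6]=[CH:5]1>>CC[C:8]1=[CH:2][O:3][C@@H:5]2C[C@@H:6]2[CH2:1]1`, C8 carries an ethyl group, the terminal methylene carbon C1 through a double bond, and the formyl carbon C2, which is double-bonded to O3 and bears one hydrogen. As drawn, from left to right, this step is a hetero-Diels-Alder reaction of a heterodiene with an alkene. The heterodiene is `[CH2:1]=[C:8]([CH:2]=[O:3])CC`, the four-atom chain C1, C8, C2, O3, and its one carbon substituent is the ethyl group on the inner carbon C8. The alkene is `[CH:5]1=[CH:6]C1`, cyclopropene: C5 and C6 share the double bond of a three-membered ring, each bears one hydrogen, and the third ring member is an unlabelled methylene carbon bonded to both. C5 and C6 carry no further group.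

Two bonds form between the ends of the heterodiene and the alkene carbons: C1-C6 and O3-C5. Within the chain, C1-C8 drops to a single bond, C2-O3 drops to a single bond, and C8-C2 rises to a double bond. In the alkene partner, C6-C5 drops to a single bond. The three-membered ring stays intact, and no bond breaks as drawn. At the saddle point the reacting atoms form a ring of six atoms, and the transition state is exo.

The product `CC[C:8]1=[CH:2][O:3][C@@H:5]2C[C@@H:6]2[CH2:1]1` holds a new six-membered ring of C1, C8, C2, O3, C5 and C6, fused to the three-membered ring through the carbons C5 and C6. In it, O3 is an ether oxygen joining C2 to C5, C1 is a methylene carbon joining C8 to C6, and C8 still bears the ethyl group.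

Gas phase, electronic energies, barriers from the separated molecules; the geometries come from B3LYP-D3(BJ)/def2-SVP. Between B3LYP/def2-SVP and B3LYP-D3(BJ)/def2-SVP this step's barrier moves by -6.6 kcal/mol: from 18.6 kcal/mol to 12.0 kcal/mol. In its class, 153 steps computed alike, the same change comes to -7.4 kcal/mol in the median and to between -8.5 kcal/mol and -6.5 kcal/mol in eight of ten: this step lies inside that span. The barrier at B3LYP/def2-SVP with the class's median added came within 1.1 kcal/mol of the barrier at B3LYP-D3(BJ)/def2-SVP in eight of ten or more of these steps: allow for as much on a next step of the class. On this step itself 18.6 kcal/mol with the median added gives 11.2 kcal/mol, 0.8 kcal/mol from the 12.0 kcal/mol at B3LYP-D3(BJ)/def2-SVP: within that allowance; with nothing added the two barriers lie 6.6 kcal/mol apart; this step is one of the 153 steps counted.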